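The question is this: for the step `Br[C:4]([CH:5]=[CH2:2])=[CH2:7].CSC1=CC(=O)[CH:8]=[CH:1]C1=O>>CSC1=CC(=O)[C@H:8]2[CH2:2][CH:5]=[C:4](Br)[CH2:7][C@H:1]2C1=O`, how long are the two forming bonds at the transition state, where along the path does that state stand, and how high is the barrier?

The forecaster could see the structures, the bonds that change, the level, the medium and the question; it could see no number of the calculation. The answer therefore starts where the forecaster started, with the drawing. The step drawn here, read from left to right, is a Diels-Alder reaction. Partner A is `[CH2:2]=[CH:5][C:4](=[CH2:7])Br`, which bears C2, C4, C5 and C7, and partner B is `CSC1=CC(=O)[CH:8]=[CH:1]C1=O`, which bears C1 and C8.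

Partner A is a chain of four carbons in the order C2, C5, C4, C7. C2-C5 and C4-C7 are its two double bonds, C5-C4 is the single bond between them, and the bromine sits on C4. Partner B is a six-membered ring with two carbonyl groups. C8-C1 is one of its two ring double bonds, and each of these two carbons is joined to a carbonyl carbon. The methylthio group sits on the other ring double bond, on the carbon joined to the carbonyl carbon that C1 bears. In the drawn product, C2-C8 and C7-C1 are new bonds, and they close a new six-membered ring of C1, C8, C2, C5, C4 and C7. In that ring C5-C4 rises to a double bond, while C2-C5, C4-C7 and C8-C1 each drop to a single bond. The bromine stays on C4, and the ring of partner B stays attached at C8 and C1.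

The forecaster reasoned that both carbonyl groups would pull electron density out of the reacting double bond. That should make partner B a strong dienophile. It reasoned that the methylthio group would donate into the carbonyl group on C8, and that this would leave C1 as the more electrophilic end; that ranking is probably mistaken, since such donation favours C8, which is β to the other, more strongly accepting carbonyl group. The forecaster expected the bromine on C4 to be a weak donor that would make C7 the more nucleophilic end of partner A. The forecaster inferred that C7-C1 should be noticeably shorter than C2-C8. It judged the bromine to be a weak director, and it concluded that the gap in length should stay modest. The forecaster expected a moderate barrier for an activated dienophile with a simple diene. The transition state should stand at a central position along the path.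

Now the calculation, which follows the exo path, where the reacting atoms form a ring of six atoms at the transition state. What length has the bond from C2 at the saddle point? The optimised structure has C2-C8 at 2.25 Å at the transition state. The forecast of 2.33 Å for C2-C8 proved 0.08 Å too long, which counts as a hit. The bond from C7 comes next, and here the calculation finds C7-C1 at 2.26 Å. The forecast of 2.21 Å for C7-C1 proved 0.05 Å too short, which counts as a hit. Side by side, C2-C8 at the transition state, 2.25 Å, and C7-C1, 2.26 Å, are about the same. The path closes with C2-C8 at 1.53 Å at the product end of the path and C7-C1 at 1.55 Å.

How far have the bonds come at that point? By bond order is meant the Wiberg bond order in the IAO basis, by charge the IAO charge, at B3LYP-D3(BJ)/def2-SVP. The two new bonds show a bond order of 0.34 for C2-C8 at the transition state and a bond order of 0.33 for C7-C1. Within the chain of partner A stand a bond order of 1.34 for C5-C4, a bond order of 1.51 for C2-C5 and a bond order of 1.49 for C4-C7. The reacting bond of partner B has a bond order of 1.43 for C8-C1. C2-C8 has covered 34% of the way to its product bond order, and C7-C1 has covered 35% of the way to its product bond order. On average the two forming bonds stand at 34% of their change in bond order. The blind forecast that the transition state would be central does not hold: the saddle point is early. The path has a single stage, and along the path C7-C1 and C2-C8 change together.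

Which way does charge go between the two partners? Partner A has given up 0.13 e of charge at the transition state, and partner B has taken up 0.13 e of charge at the transition state. The frontier orbitals stand as follows: the gap from the HOMO of partner A to the LUMO of partner B at B3LYP-D3(BJ)/def2-SVP, 3.2 eV, is smaller than the gap from the HOMO of partner B to the LUMO of partner A at B3LYP-D3(BJ)/def2-SVP, 5.4 eV.

The remaining questions concern energy. The setting, unless another is named: electronic energy, ωB97M-V/def2-TZVP//B3LYP-D3(BJ)/def2-SVP, the gas phase, with a barrier measured from the separated molecules. What does each partner pay to reach its shape at the saddle point? The electronic distortion energy of partner B at B3LYP-D3(BJ)/def2-SVP in the gas phase, 8.7 kcal/mol, is smaller than that of partner A, 19.5 kcal/mol. The 19.5 kcal/mol of electronic energy to distort partner A, the 8.7 kcal/mol of electronic energy to distort partner B and the electronic interaction energy of -18.8 kcal/mol between them add up to the barrier of 9.4 kcal/mol in electronic energy above the separated molecules at B3LYP-D3(BJ)/def2-SVP in the gas phase. Over the whole step the calculation arrives at a -46.0 kcal/mol reaction energy between the separate, relaxed molecules of the two sides, in electronic energy at ωB97M-V/def2-TZVP//B3LYP-D3(BJ)/def2-SVP in the gas phase.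

How high, finally, is the barrier? With the saddle point and the minima on both sides kept as optimised at B3LYP-D3(BJ)/def2-SVP, the barrier in electronic energy above the separated molecules in the gas phase comes to 9.4 kcal/mol at B3LYP-D3(BJ)/def2-SVP, 12.7 kcal/mol at B3LYP-D3(BJ)/def2-TZVP, 13.6 kcal/mol at ωB97X-D/def2-SVP, 16.8 kcal/mol at ωB97X-D/def2-TZVP and 15.9 kcal/mol at ωB97M-V/def2-TZVP. The blind forecast of 17.0 kcal/mol for the barrier in electronic energy above the separated molecules at ωB97M-V/def2-TZVP//B3LYP-D3(BJ)/def2-SVP in the gas phase proved 1.1 kcal/mol too high, which counts as a hit.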